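In `[BH3-:8][NH3+:3].CCC(C)(C)[CH:7]=[O:1]>>[BH2:8][NH2:3].CCC(C)(C)[CH2:7][OH:1]` you have H3-O1 and H8-C7 to make, H3-N3 and B8-H8 to break. As drawn, from left to right, this step is a transfer of two hydrogens from an amine borane to a carbonyl group. What stands on the left? Two molecules. One is the amine borane `[BH3-:8][NH3+:3]`: B8 carries three hydrogens, H8 among them, N3 carries three, H3 among them, and the drawing puts a formal negative charge on B8 and a formal positive charge on N3. The other is the aldehyde `CCC(C)(C)[CH:7]=[O:1]`, with C7 doubly bonded to O1 and bearing one hydrogen; the neighbouring carbon of C7 carries two methyl groups and an ethyl group. And on the right? Two molecules again. In `[BH2:8][NH2:3]`, B8 and N3 have no formal charge and each holds two hydrogens. In the alcohol `CCC(C)(C)[CH2:7][OH:1]`, C7 holds two hydrogens, the former H8 among them, and O1 holds the former H3. C7-O1 drops to a single bond. Each reaction energy is taken between the separate, relaxed molecules of the two sides; all energies are electronic energies in the gas phase; one set of geometries, optimised at B3LYP-D3(BJ)/def2-SVP, serves both levels. From M06-2X/def2-TZVP to ωB97M-V/def2-TZVP this step's reaction energy goes from -25.0 kcal/mol to -22.7 kcal/mol; that is a shift of +2.3 kcal/mol. Within the class, over 296 counted steps, shifts run from +2.0 kcal/mol to +2.7 kcal/mol in eight cases of ten, with a median of +2.3 kcal/mol; among those counted, this step lies inside that span. For a further step in this class, its reaction energy at M06-2X/def2-TZVP plus 2.3 kcal/mol stands for the one at ωB97M-V/def2-TZVP; 0.4 kcal/mol is the margin (how far that span reaches from its median); that margin is on the change of level alone. On this step -25.0 kcal/mol plus 2.3 kcal/mol gives -22.7 kcal/mol, which is the value computed at ωB97M-V/def2-TZVP to the tenth.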